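What are the two ways in which the azide `N#CC[N:8]=[N+:3]=[N-:6]` can add to the alkyne `CC(C)(C)OC[C:9]#[CH:1]`, and what barrier does each way have?

Start with the drawn structures. In the azide, N8 carries the cyanomethyl group, N3 is the central nitrogen and N6 is the bare terminal nitrogen. In the alkyne, C9 carries the tert-butoxymethyl group and C1 carries only hydrogen. Either end of the azide can meet either end of the alkyne, and two orientations are possible.

On the substituted carbon at substituted nitrogen path, drawn as `N#CC[N:8]=[N+:3]=[N-:6].CC(C)(C)OC[C:9]#[CH:1]>>CC(C)(C)OC[c:9]1[n:8](CC#N)[n:3][n:6][cH:1]1`, N8-C9 and N6-C1 form, and the product is `CC(C)(C)OCc1cnnn1CC#N`. There the cyanomethyl group and the tert-butoxymethyl group stand on neighbouring ring atoms. On the substituted carbon at terminal nitrogen path, drawn as `N#CC[N:8]=[N+:3]=[N-:6].CC(C)(C)OC[C:9]#[CH:1]>>CC(C)(C)OC[c:9]1[n:6][n:3][n:8](CC#N)[cH:1]1`, N8-C1 and N6-C9 form, and the product is `CC(C)(C)OC[c:9]1[cH:1][n:8](CC#N)[n:3][n:6]1`. There C1, with its hydrogen, stands between the two substituted ring atoms. Each path forms two bonds, and each product contains a five-membered ring of three nitrogens and two carbons. In both products C9-C1, drawn triple in the alkyne, is a bond of the new ring.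

The forecaster reasoned that the cyano group would pull electron density out of the azide and lower its empty orbital. It reasoned that the pairing of this empty orbital with the filled orbital of the alkyne would gain weight. The forecaster pictured the larger lobe of the filled orbital on C1 and, mistakenly, the larger lobe of the empty orbital on N8, though in an azide that lobe lies on the terminal nitrogen, N6. From that mistaken picture, the forecaster judged that C1 with N8 and C9 with N6 would be the better electronic match. The forecaster argued that the substituted carbon at substituted nitrogen path would force the two substituents next to each other. The forecaster expected that the substituted carbon at terminal nitrogen path would have the lower barrier, and that a gap of a definite size would separate the two.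

Energies are given in electronic energy at ωB97M-V/def2-TZVP//B3LYP-D3(BJ)/def2-SVP in the gas phase and a barrier is counted from the separated molecules, unless something else is named. On the ordering of the two barriers, the blind forecast that the substituted carbon at terminal nitrogen path would have the lower barrier does not hold: the barrier in electronic energy above the separated molecules at ωB97M-V/def2-TZVP//B3LYP-D3(BJ)/def2-SVP in the gas phase on the substituted carbon at substituted nitrogen path, 13.4 kcal/mol, is lower than that on the substituted carbon at terminal nitrogen path, 17.4 kcal/mol. The blind forecast of 1.5 kcal/mol for the gap by which the substituted carbon at terminal nitrogen path would lie below the other, both barriers taken in electronic energy above the separated molecules at ωB97M-V/def2-TZVP//B3LYP-D3(BJ)/def2-SVP in the gas phase, came out 5.5 kcal/mol too large.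

Set side by side, the barrier in electronic energy above the separated molecules at ωB97M-V/def2-TZVP//B3LYP-D3(BJ)/def2-SVP in the gas phase of the substituted carbon at substituted nitrogen path lies 4.0 kcal/mol below that of the substituted carbon at terminal nitrogen path. The substituted carbon at substituted nitrogen path is favoured over the substituted carbon at terminal nitrogen path, of the paths computed.

What do the two transition states look like? Bond orders are Wiberg bond orders in the IAO basis and charges are IAO charges, at B3LYP-D3(BJ)/def2-SVP. The transition state is early in both paths. The two paths are about the same in the mean share of their change in bond order that the two forming bonds have made, the charge on N8 and the charge on N6, all at the transition state.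

Looking at the forming bonds, N6-C1 and N8-C9 are about equally far along at the transition state of the substituted carbon at substituted nitrogen path, and N8-C1 and N6-C9 are about equally far along at the transition state of the substituted carbon at terminal nitrogen path. As a single measure of this balance, the synchronicity at the transition state of the substituted carbon at terminal nitrogen path, 1.00, is larger than that at the transition state of the substituted carbon at substituted nitrogen path, 0.93.

The two alkyne carbons can be compared directly. One path has a charge of -0.02 e on C9 at the transition state of the substituted carbon at substituted nitrogen path and a charge of -0.22 e on C1. The other path has a charge of -0.04 e on C9 at the transition state of the substituted carbon at terminal nitrogen path and a charge of -0.19 e on C1.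

At the end of each path, the reaction energy in electronic energy between the separate, relaxed molecules of the two sides at ωB97M-V/def2-TZVP//B3LYP-D3(BJ)/def2-SVP in the gas phase on the substituted carbon at terminal nitrogen path, -76.0 kcal/mol, is higher than that on the substituted carbon at substituted nitrogen path, -79.3 kcal/mol.

Returning to the barriers, the barrier in electronic energy above the separated molecules at B3LYP-D3(BJ)/def2-SVP in the gas phase on the substituted carbon at substituted nitrogen path, 6.3 kcal/mol, is lower than that on the substituted carbon at terminal nitrogen path, 11.7 kcal/mol.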